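`C[Se@@:4](=[O:3])[C:2](C)(CCc1ccco1)[CH3:6]`

The bonds to be made and broken here are H6-O3, H6-C6 and C2-Se4, and you read them off this reaction: `C[Se@@:4](=[O:3])[C:2](C)(CCc1ccco1)[CH3:6]>>C[Se:4][OH:3].C[C:2](CCc1ccco1)=[CH2:6]`. As drawn, from left to right, this step is a selenoxide syn elimination.

What are you looking at on the left? It is one molecule, and selenium is its centre: Se4 carries a methyl group, a double bond to O3 and a single bond to C2, and it is drawn as a stereocentre. What does C2 bear? Beyond Se4, it holds a methyl group, the carbon C6 and a two-carbon chain that ends on a furan ring, five-membered, with four carbons and one oxygen. C6 is itself a methyl carbon, and H6 is one of its three hydrogens. Now trace the atoms in the drawing: H6, C6, C2, Se4, O3. Which atom takes up H6? It is O3, where H6-O3 forms. H6-C6 breaks, and C2-Se4 breaks in the same step.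

And what is new on the right? There are two molecules. In one, C6-C2 rises to a double bond, and C6 is a methylene end. In the other, O3 bears the former H6 and a single bond to Se4, and Se4 bears its methyl group and O3.

The class here is one where one molecule passes through the saddle point; the barriers stand above the reactant at its lowest located minimum, and B3LYP-D3(BJ)/def2-SVP supplied energies, geometries and harmonic frequencies, for an ideal gas at 298.15 K and 1 atm. To reach a free energy of activation the electronic barrier is corrected for zero-point energy, for thermal enthalpy and, through minus the temperature times its change, for entropy. For this step the calculation gives 17.5 kcal/mol in electronic energy and 14.0 kcal/mol in free energy: its correction is -3.5 kcal/mol. The class is counted over 158 steps: their median correction is -3.6 kcal/mol, and four in five of them fall between -4.4 kcal/mol and -2.9 kcal/mol; the step told here lies inside that range. Once 3.6 kcal/mol was taken off, the electronic barrier came within the margin, 0.8 kcal/mol, of the barrier in free energy in at least four of five counted steps; estimate a further step likewise. On this step the rule predicts 13.9 kcal/mol, the calculation finds 14.0 kcal/mol, 0.1 kcal/mol away, inside the margin. This step's electronic barrier is better taken from ωB97M-V/def2-TZVP, which on the same geometries gives 25.9 kcal/mol.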